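`FC(F)[C:8]#[N+:1][S-:9].CC[C:7](C1CC1)=[O:6]`

You have two bonds to make, C8-C7 and S9-O6, and none to break outright: `FC(F)[C:8]#[N+:1][S-:9].CC[C:7](C1CC1)=[O:6]>>CC[C@@:7]1(C2CC2)[C:8](C(F)F)=[N:1][S:9][O:6]1`. As drawn, from left to right, this step is a 1,3-dipolar cycloaddition of a nitrile sulfide to a carbonyl group. This way round is one of two ways in which these two partners could add; calculation alone does not settle which way such partners take in an experiment.

What are the two molecules? The nitrile sulfide `FC(F)[C:8]#[N+:1][S-:9]` offers a chain of three atoms: C8, N1 and S9. C8 carries a difluoromethyl group and is triply bonded to N1, N1 carries the formal positive charge, and S9, at the end of the chain, carries the formal negative charge. The ketone `CC[C:7](=[O:6])C1CC1` brings the carbon-oxygen double bond C7-O6. What sits on C7? An ethyl group and a cyclopropyl ring.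

Which atom meets which? C8 bonds to C7, the carbonyl carbon, and S9 bonds to O6, the carbonyl oxygen. C7-O6 drops to a single bond, and C8-N1 drops from a triple to a double bond. What is new in `CC[C@:7]1(C2CC2)[O:6][S:9][N:1]=[C:8]1C(F)F`? A ring of five atoms, C7, C8, N1, S9 and O6, and the formal charges are gone. C7 is now a stereocentre, with the ethyl group, the cyclopropyl ring, O6 and C8 on it, and S9 links N1 to O6.

The class here is one where two molecules meet at the saddle point; the barriers stand above the separated molecules, and B3LYP-D3(BJ)/def2-SVP supplied energies, geometries and harmonic frequencies, for ideal gases at 298.15 K, 1 atm each. Three terms lead from the electronic barrier to the free energy of activation: zero-point energy, thermal enthalpy, and minus the temperature times the entropy, each as a change. This step's correction, +15.2 kcal/mol, is the barrier in free energy, 29.1 kcal/mol, less the electronic barrier, 13.9 kcal/mol. The entropy term alone comes to +14.8 kcal/mol: at the saddle point two molecules move as one unit, and free motion has turned into vibration. The class is counted over 52 steps: their median correction is +13.8 kcal/mol, and four in five of them fall between +12.3 kcal/mol and +15.1 kcal/mol; the step told here lies over that range. The electronic barrier of a further step, raised by 13.8 kcal/mol, estimates the barrier in free energy; the margin, 1.5 kcal/mol, was enough for at least four in five counted steps. Applied here the rule yields 27.7 kcal/mol, the calculation 29.1 kcal/mol; that leaves 1.4 kcal/mol, which is inside the margin; the margin is the greater distance from the median to an end of the range, so a step past the end nearer the median may still fall inside it.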